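`O=C(c1cccc([C:5]#[N+:9][S-:6])c1)C(F)(F)F.C[CH:1]=[CH2:7]`

An aryl group sits on C5 and a methyl group on C1 in `O=C(c1cccc([C:5]#[N+:9][S-:6])c1)C(F)(F)F.C[CH:1]=[CH2:7]>>C[C@H:1]1[S:6][N:9]=[C:5](c2cccc(C(=O)C(F)(F)F)c2)[CH2:7]1`. As drawn, from left to right, this step is a 1,3-dipolar cycloaddition of a nitrile sulfide to an alkene. The nitrile sulfide `O=C(c1cccc([C:5]#[N+:9][S-:6])c1)C(F)(F)F` is a chain of three atoms, C5, N9 and S6, in which C5 is triple-bonded to N9. N9 carries a formal positive charge, and the terminal S6 carries a formal negative charge and no substituent. The aryl group on C5 is a benzene ring that bears a trifluoroacetyl group in the meta position to C5. The alkene `[CH2:7]=[CH:1]C` is propene, with a double bond between C1 and C7; C1 carries the methyl group and one hydrogen, and C7 is a methylene end with two hydrogens. Two bonds form: C5-C7 joins the nitrile sulfide carbon to the methylene end, and S6-C1 joins the sulfur to the carbon that bears the methyl group. C7-C1 drops to a single bond. C5-N9, a triple bond in the reactant, is a double bond in the product. The product `C[C@@H:1]1[CH2:7][C:5](c2cccc(C(=O)C(F)(F)F)c2)=[N:9][S:6]1` is a five-membered ring of C1, S6, N9, C5 and C7 that carries no formal charge. In this ring C1 is a stereocentre, drawn as a single configuration. As its zero a barrier has the separated molecules; the geometries are those optimised in the gas phase, and a solvent model enters by single-point energies on them; one level serves throughout, B3LYP-D3(BJ)/def2-SVP, and the energies are electronic. In the gas phase this step's barrier is 3.6 kcal/mol; in a conductor-like polarizable continuum model of toluene it is 4.8 kcal/mol; that makes a shift of +1.2 kcal/mol. Across the 570 steps counted in this class, eight of ten shifts lie from +0.9 kcal/mol to +2.3 kcal/mol, around a median of +1.4 kcal/mol; this step is one of the counted; it lies within that span. For a further step that belongs to this class, add 1.4 kcal/mol to the value in the gas phase, and the result estimates that step's barrier in the conductor-like model of toluene, plus or minus 0.9 kcal/mol (so far does the span reach from its median); the margin is on the shift alone, not on how true the continuum model is; with 0.9 kcal/mol of margin on 1.4 kcal/mol, eight cases of ten share the sign of the shift, while its size runs from +0.9 kcal/mol to +2.3 kcal/mol. With this step's own numbers the rule reads 3.6 kcal/mol plus 1.4 kcal/mol, or 5.0 kcal/mol, while the conductor-like model of toluene gives 4.8 kcal/mol; the two lie 0.2 kcal/mol apart, inside the margin; without the 1.4 kcal/mol of the rule the gap is 1.2 kcal/mol.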